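A: Look at what sits on the reacting atoms of `C/[CH:3]=[CH:7]/[CH2:6][O:8]/[CH:5]=[CH:4]/OC(F)(F)F`. C3 carries a methyl group, C4 carries the trifluoromethoxy group, and O8 links the methylene C6 to the vinyl carbon C5.

B: And the product `C[C@@H:3]([CH:7]=[CH2:6])[C@H:4](OC(F)(F)F)[CH:5]=[O:8]` tells you where things go?

A: Yes. C4-C3 forms and O8-C6 breaks. C5-O8 rises to a double bond, as does C6-C7. C4-C5 drops to a single bond, and so does C7-C3. The reacting atoms form a ring of six atoms at the transition state, in the boat shape.

B: What would one say about the energies with only the drawings in hand?

A: The forecaster reasoned that the new carbonyl group pays for the change, so the reaction energy should be clearly negative. It reasoned that trading an internal alkene for a terminal one should take away some of that driving force.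

B: And the height of the climb?

A: The forecaster thought that the oxygen on C4 would help the transition state only weakly, since the trifluoromethyl group should pull its lone pairs back. The methyl group on C3 was expected to push the barrier up slightly. The forecaster judged that a boat should lie above a chair, with eclipsing along the changing bonds and the two substituents meeting.

B: Then fix the convention.

A: For everything below, barriers are counted from the reactant at its lowest located minimum; unless something else is named they are given in electronic energy, in the gas phase, at ωB97M-V/def2-TZVP//B3LYP-D3(BJ)/def2-SVP.

B: How high is it?

A: The calculation finds a barrier in electronic energy above the reactant at its lowest located minimum at ωB97M-V/def2-TZVP//B3LYP-D3(BJ)/def2-SVP in the gas phase that comes to 36.0 kcal/mol. The blind forecast of 33.0 kcal/mol for the barrier in electronic energy above the reactant at its lowest located minimum at ωB97M-V/def2-TZVP//B3LYP-D3(BJ)/def2-SVP in the gas phase was 3.0 kcal/mol too low.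

B: What about the energy of the reaction itself?

A: On that quantity, the blind forecast of -18.0 kcal/mol for the reaction energy in electronic energy between the separate, relaxed molecules of the two sides at ωB97M-V/def2-TZVP//B3LYP-D3(BJ)/def2-SVP in the gas phase was 1.1 kcal/mol too high, which counts as a hit.

B: The same saddle point can be quoted at other levels. What do they give?

A: Side by side, on the geometries optimised at B3LYP-D3(BJ)/def2-SVP, the saddle point's and those of the minima on both sides, the barrier in electronic energy above the reactant at its lowest located minimum in the gas phase comes to 28.3 kcal/mol at B3LYP-D3(BJ)/def2-SVP, 37.1 kcal/mol at M06-2X/def2-TZVP, 31.9 kcal/mol at PBE0-D3(BJ)/def2-TZVP, 34.7 kcal/mol at ωB97X-D/6-311+G(d,p) and 36.0 kcal/mol at ωB97M-V/def2-TZVP.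

B: And as shifts against the level of the geometry?

A: Set against B3LYP-D3(BJ)/def2-SVP, PBE0-D3(BJ)/def2-TZVP//B3LYP-D3(BJ)/def2-SVP raises the barrier, counted from the reactant at its lowest located minimum, by 3.6 kcal/mol, both in electronic energy in the gas phase. Next, set against B3LYP-D3(BJ)/def2-SVP, ωB97X-D/6-311+G(d,p)//B3LYP-D3(BJ)/def2-SVP raises the barrier, counted from the reactant at its lowest located minimum, by 6.3 kcal/mol, both in electronic energy in the gas phase. Then, set against B3LYP-D3(BJ)/def2-SVP, M06-2X/def2-TZVP//B3LYP-D3(BJ)/def2-SVP raises the barrier, counted from the reactant at its lowest located minimum, by 8.8 kcal/mol, both in electronic energy in the gas phase.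

B: What does a medium do to it?

A: For toluene, going from the gas phase to a conductor-like polarizable continuum model of toluene at B3LYP-D3(BJ)/def2-SVP, in electronic energy, moves the barrier, counted from the reactant at its lowest located minimum, by 0.6 kcal/mol, which counts as about the same, and going from the gas phase to the SMD (solvation model based on density) continuum model of toluene at B3LYP-D3(BJ)/def2-SVP, in electronic energy, moves the barrier, counted from the reactant at its lowest located minimum, by 0.4 kcal/mol, which counts as about the same.

B: And acetonitrile?

A: There, going from the gas phase to a conductor-like polarizable continuum model of acetonitrile at B3LYP-D3(BJ)/def2-SVP, in electronic energy, lowers the barrier, counted from the reactant at its lowest located minimum, by 1.3 kcal/mol, and going from the gas phase to the SMD (solvation model based on density) continuum model of acetonitrile at B3LYP-D3(BJ)/def2-SVP, in electronic energy, moves the barrier, counted from the reactant at its lowest located minimum, by 1.0 kcal/mol, which counts as about the same.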